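The forecaster could see the structures, the bonds that change, the level and the medium, and it could see no number of the calculation. The reaction as drawn is `[H]/[N:1]=[CH:6]/C=C.C=[N:8][C:2](=C)C>>C=C[CH:6]([N:8]=C)[NH:1][C:2](=C)C`, and partner A is `[H]/[N:1]=[CH:6]/C=C`, which bears N1 and C6, and partner B is `C=[N:8][C:2](=C)C`, which bears C2 and N8. In partner A, N1 is doubly bonded to C6 and also carries a hydrogen, and C6 carries a vinyl group. In partner B, N8 is doubly bonded to a methylene end and singly bonded to C2, which bears a second methylene end and a methyl group. Reading across the arrow, N8-C6 forms, C2-N1 forms and C2-N8 breaks, while C6-N1 drops to a single bond. N8 thus moves from C2 to C6 and N1 moves onto C2, so N1, C2, N8 and C6 form a ring of four atoms at the transition state. In the drawn product, C6 bears both nitrogens and C2 keeps its double bond to the methylene end.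

The forecaster reasoned that such a four-centre exchange would be orbitally unfavourable. It reasoned that the vinyl group and the methylene end would lose conjugation before the new bonds were made. The forecaster judged that nothing in either partner would polarize the system strongly, and it concluded that the barrier should lie in the range of neutral four-centre rearrangements. The forecaster assumed that the bonds gained and lost would roughly balance in energy, and it concluded that the transition state should be central. The forecaster pictured the lone pair of N1 starting the attack on C2 while N8 was pushed across. It expected C2-N1 to be the shorter of the two forming bonds and N8-C6 the longer.

The calculation now takes over, and for all that comes next, the level is ωB97M-V/def2-TZVP//B3LYP-D3(BJ)/def2-SVP in the gas phase and the energies are given in electronic energy, unless something else is named; a barrier is counted from the complex of the two partners. On the height of the step, the barrier in electronic energy above the complex of the two partners in the gas phase, always with the saddle point and the minima on both sides as optimised at B3LYP-D3(BJ)/def2-SVP, comes to 60.2 kcal/mol at B3LYP-D3(BJ)/def2-SVP, 60.1 kcal/mol at M06-2X/def2-TZVP and 60.2 kcal/mol at ωB97M-V/def2-TZVP. The blind forecast of 40.0 kcal/mol for the barrier in electronic energy above the complex of the two partners at ωB97M-V/def2-TZVP//B3LYP-D3(BJ)/def2-SVP in the gas phase was 20.2 kcal/mol too low. The step as a whole carries a reaction energy in electronic energy between the minima at the two ends of the path at ωB97M-V/def2-TZVP//B3LYP-D3(BJ)/def2-SVP in the gas phase that comes to -9.1 kcal/mol. At this level and between these minima, the step is more downhill than the rough balance that the forecaster assumed. The path runs in one stage.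

The frontier orbitals of the two molecules offer a further view of the encounter. On these orbitals, the gap from the HOMO of partner B to the LUMO of partner A at B3LYP-D3(BJ)/def2-SVP, 5.0 eV, is smaller than the gap from the HOMO of partner A to the LUMO of partner B at B3LYP-D3(BJ)/def2-SVP, 6.4 eV. Each partner pays to deform, and the electronic distortion energy of partner A at B3LYP-D3(BJ)/def2-SVP in the gas phase, 42.4 kcal/mol, is larger than that of partner B, 31.9 kcal/mol. The deformed molecules meet with an electronic interaction energy of -19.5 kcal/mol between the two distorted partners at the transition state at B3LYP-D3(BJ)/def2-SVP in the gas phase.

The lengths come next, beginning with the new bond from N8 to C6. The optimised structure has N8-C6 measuring 1.51 Å at the transition state, with N8-C6 measuring 1.48 Å at the product end of the path. The blind forecast of 2.05 Å for N8-C6 at the transition state was 0.54 Å too long. For the other new bond, the computed geometry shows C2-N1 measuring 1.84 Å, with C2-N1 measuring 1.40 Å at the product end of the path. The blind forecast of 1.85 Å for C2-N1 at the transition state was 0.01 Å too long, which counts as a hit. The breaking bond appears as C2-N8 measuring 1.41 Å at the reactant end of the path, and as C2-N8 measuring 1.56 Å at the transition state.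

Charges and bond orders describe the same rearrangement in electronic terms, and bond orders are Wiberg bond orders in the IAO basis and charges are IAO charges, at B3LYP-D3(BJ)/def2-SVP. The calculation places -0.24 e on N8 at the reactant end of the path and -0.02 e on N8 at the transition state. On the other nitrogen, it places -0.42 e on N1 at the reactant end of the path and -0.53 e on N1 at the transition state. Among the bonds of the ring, the computed values are N8-C6 with a bond order of 0.86, C2-N1 with a bond order of 0.53 and C2-N8 with a bond order of 0.78. Also in play is C6-N1 with a bond order of 1.06. Set against each bond's whole change, N8-C6 stands at 90% of its change in bond order, and C2-N1 stands at 48% of its change in bond order. C2-N8 stands at 28% of its change in bond order, while the three forming and breaking bonds have made 55% of their change in bond order on average. The blind forecast that the transition state would be central holds: the saddle point is central.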